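The forecaster could see the two structures, the bonds that change, the level of theory and the medium; it could see no number from the calculation. The step as drawn is `C/[C:3]([CH3:2])=[C:6](\C1CCC1)[CH:1]=[O:5]>>C[C:3](=[CH2:2])/[C:6](C1CCC1)=[CH:1]\[OH:5]`. As drawn, from left to right, this step is a [1,5] sigmatropic shift of hydrogen from a methyl group, cis to the carbonyl group, to the oxygen of an enone or enal, giving a dienol.

Read the left-hand structure from the aldehyde end. C1 carries the aldehyde hydrogen and is double-bonded to O5. C1 is joined to C6, which carries the cyclobutyl group and is double-bonded to C3. C3 carries two methyl groups. One of them is C2, and H2 is one of its hydrogens. On the right-hand side the former H2 sits on O5, and C2 has become a methylene end. The drawing asks for one bond to break, H2-C2, and one to form, H2-O5. H2 is the one atom that changes partner, and the carbon skeleton stays whole. Along the chain the double bonds shift over: C2-C3 rises to a double bond, C3-C6 drops to a single bond, C6-C1 rises to a double bond and C1-O5 drops to a single bond. O5 ends up as the oxygen of a hydroxyl group on C1. The other methyl group and the cyclobutyl group stay as they are in the drawing.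

The forecaster reasoned from these structures alone. The forecaster argued that the carbon-hydrogen bond would have to be largely broken while the oxygen-hydrogen bond was still incomplete. The forecaster mistook this carbon-hydrogen bond, which is allylic and so weakened, for one of no special weakness, and it guessed a figure for the barrier from that. The forecaster expected H2 to sit closer to O5 than to C2 at the transition state, and it guessed a distance for each. The forecaster reasoned that the dienol should lie above the aldehyde because the carbonyl bond would be given up for an enol. The forecaster concluded that the transition state should lie beyond the midpoint of the hydrogen transfer, and it judged the position late.

Now the calculation. What I ask of any step is what it costs. Unless the sentence names something else, read every energy as electronic energy at ωB97M-V/def2-TZVP on geometries from B3LYP-D3(BJ)/def2-SVP in the gas phase and every barrier as measured from the reactant at its lowest located minimum. The climb comes out as a 28.2 kcal/mol barrier at ωB97M-V/def2-TZVP//B3LYP-D3(BJ)/def2-SVP in the gas phase, in electronic energy, above the reactant at its lowest located minimum. The blind forecast of 36.0 kcal/mol for the barrier in electronic energy above the reactant at its lowest located minimum at ωB97M-V/def2-TZVP//B3LYP-D3(BJ)/def2-SVP in the gas phase lies 7.8 kcal/mol over the calculated value. For the whole step the calculation has a reaction energy of 6.7 kcal/mol at ωB97M-V/def2-TZVP//B3LYP-D3(BJ)/def2-SVP in the gas phase, in electronic energy, between the reactant and the product, each at its lowest located minimum.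

Next comes the moving hydrogen, the part of the drawing that matters most to me. The optimised saddle point has a single imaginary frequency of 1736i cm-1, and the path runs in one stage. H2-C2 makes up 46% of the stretching of the two forming and breaking bonds in the imaginary mode, and H2-O5 makes up 54% of the stretching of the two forming and breaking bonds in the imaginary mode. The bond that breaks starts with an H2-C2 distance of 1.10 Å at the reactant end of the path. Next comes an H2-C2 distance of 1.39 Å at the transition state. The forecast of 1.42 Å for H2-C2 is 0.03 Å longer than the calculated value and counts as a hit. The bond that forms has an H2-O5 distance of 1.25 Å. The forecast of 1.24 Å for H2-O5 is 0.01 Å shorter than the calculated value and counts as a hit. The hydroxyl group of the dienol then has an H2-O5 distance of 0.97 Å at the product end of the path.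

Distances cover only the hydrogen, and for the rest of the chain I turn to bonding numbers. By bond order is meant the Wiberg bond order in the IAO basis, by charge the IAO charge, at B3LYP-D3(BJ)/def2-SVP. The moving hydrogen shows 0.16 e on H2 at the reactant end of the path and 0.27 e on H2 at the transition state. The carbon it leaves shows -0.39 e on C2 at the reactant end of the path and -0.46 e on C2 at the transition state. The oxygen that receives it shows -0.41 e on O5 at the reactant end of the path and -0.42 e on O5 at the transition state.

The two bonds to the moving hydrogen come with a bond order of 0.44 for H2-C2 and a bond order of 0.42 for H2-O5. Along the chain, the bonds drawn single in the reactant carry a bond order of 1.37 for C2-C3 and a bond order of 1.39 for C6-C1. The bonds drawn double in the reactant carry a bond order of 1.33 for C3-C6 and a bond order of 1.43 for C1-O5. H2-C2 stands at 55% of its change in bond order, and H2-O5 stands at 51% of its change in bond order. Put as one figure, on average the two forming and breaking bonds stand at 53% of their change in bond order. As for where the transition state sits along the path, the blind forecast that the transition state would be late does not hold: the saddle point is central.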